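On seeing `[H]/N=[CH:2]/C` and `[H]/N=[C:6](/C)[NH2:8]`, the forecaster thought of an exchange among four atoms. The drawn structures fix the bookkeeping. In the reactants H2 is bonded to C2, the imine carbon that also bears a methyl group, and N8 is the amino nitrogen on C6, which likewise bears a methyl group and an imine nitrogen. In the products `[H]/N=[C:6](C)\[C:2](C)=N/[H]` and `[NH3:8]`, C6-C2 is a new bond and N8-H2 is a new bond, while C2-H2 breaks and C6-N8 breaks. The reacting atoms C2, H2, N8 and C6 form a ring of four atoms at the transition state.

The forecaster reasoned that four atoms made to exchange two sigma bonds for two others, with no catalyst and no solvent to help, would be an electronically unfavourable arrangement. A costly climb was therefore expected. The forecaster argued that H2 should not be acidic and that its bond to an unsaturated carbon would be strong. It reasoned that the bond from C6 to N8 would be strengthened by conjugation within the amidine, and that this conjugation would be given up at the saddle point. The forecaster judged the amino group to be a poor leaving group until it had received the hydrogen. Some relief was expected from an electrophilic C6, from carbene-like or acyl-anion character that could develop on C2, and from the lone pair on N8 as an acceptor for H2. The forecaster assumed that attraction between the two partners in contact would take a small amount off the barrier.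

On geometry, the forecaster pictured H2 as substantially transferred but shared between C2 and N8, and it expected the distance from C2 to H2 to be stretched accordingly. The carbon-carbon contact was expected to be only partly made, because the forecaster thought the small ring would constrain it. The forecaster judged that an advanced hydrogen, a stretched bond from C6 to N8 and a partly formed carbon-carbon bond would balance out to a central transition state.

Bond orders (Wiberg, IAO basis) and IAO charges are ours, at B3LYP-D3(BJ)/def2-SVP on the geometries of the RGD1 data set. The saddle point and the energies are that set's own: electronic energies at B3LYP-D3/TZVP in the gas phase, each side as the set optimised it, each molecule on its own. The set assigned the saddle point to this reaction with a trained classifier, and it reports no path followed from it at a DFT level.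

The optimised saddle point has C6-C2 measuring 2.35 Å at the transition state. For this carbon-carbon contact, the forecast of 1.95 Å for C6-C2 was 0.40 Å too short. The bond that gives up the hydrogen comes next, and the geometry shows C2-H2 measuring 1.80 Å. The forecast of 1.45 Å for C2-H2 was 0.35 Å too short. The other two sides of the ring appear as N8-H2 measuring 1.09 Å and C6-N8 measuring 1.59 Å.

The bond orders describe the same picture in electronic terms. On the two forming bonds, the bond order of C6-C2 at the transition state, 0.26, is smaller than that of N8-H2, 0.66. On the two breaking bonds, the bond order of C2-H2 at the transition state, 0.17, is smaller than that of C6-N8, 0.78. Expressed as shares of each bond's change, C2-H2 has made 81% of its change in bond order at the transition state, and N8-H2 has made 70% of its change in bond order. At the heavy-atom bonds, C6-N8 has made 34% of its change in bond order, and C6-C2 has made 27% of its change in bond order. Over the whole ring, on average the four forming and breaking bonds stand at 53% of their change in bond order. As to where the saddle point stands between the two sides, the blind forecast that the transition state would be central holds: this is a central transition state.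

The energies close the account. Between reactants and products the calculation finds a reaction energy of 2.3 kcal/mol. The back reaction has a 75.1 kcal/mol reverse barrier above the separate products. In the forward direction the saddle point corresponds to a barrier above the separate reactants that comes to 77.4 kcal/mol. Regarding this height, the blind forecast of 85.0 kcal/mol for the barrier was 7.6 kcal/mol too high.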